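`CS[C:8](=[S:3])[O:4][CH2:2]/[CH:9]=[CH:5]/c1ccoc1`

Start with the ring of atoms in which the bonds change, six of them, S3, C8, O4, C2, C9 and C5, and read them off the reaction as drawn: `CS[C:8](=[S:3])[O:4][CH2:2]/[CH:9]=[CH:5]/c1ccoc1>>CS[C:8]([S:3][C@@H:5](c1ccoc1)[CH:9]=[CH2:2])=[O:4]`. As drawn, from left to right, this step is a [3,3] rearrangement of an O-allylic thiono compound to the S-allylic thiolo compound, drawn as one step. In the reactant, S3 is double-bonded to C8, O4 links C8 to C2, and C9 is double-bonded to C5, the carbon that carries the furan ring. What has to happen? S3-C5 forms and O4-C2 breaks. Around the ring, C8-O4 rises to a double bond and C2-C9 rises to a double bond, while S3-C8 drops to a single bond and C9-C5 drops to a single bond. At the saddle point, the six reacting atoms lie roughly as in the chair form of cyclohexane.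

So how high is the barrier? And since one saddle point can carry several correct numbers, which kind of energy do you quote, and from which zero? Take the convention now: energies are given in electronic energy at ωB97M-V/def2-TZVP//B3LYP-D3(BJ)/def2-SVP in the gas phase and a barrier is counted from the reactant at its lowest located minimum, unless something else is named. On that footing, the calculation gives this step a barrier of 28.3 kcal/mol at ωB97M-V/def2-TZVP//B3LYP-D3(BJ)/def2-SVP in the gas phase, in electronic energy, above the reactant at its lowest located minimum.

Now walk through the kinds of energy. Bring in zero-point energy and you have a barrier of 26.8 kcal/mol at ωB97M-V/def2-TZVP//B3LYP-D3(BJ)/def2-SVP in the gas phase, in electronic energy with zero-point energy, above the reactant at its lowest located minimum. The barrier, counted from the reactant at its lowest located minimum, falls by 1.5 kcal/mol when electronic energy with zero-point energy takes the place of electronic energy at B3LYP-D3(BJ)/def2-SVP in the gas phase. What about enthalpy? Here you find a barrier of 26.6 kcal/mol at ωB97M-V/def2-TZVP//B3LYP-D3(BJ)/def2-SVP in the gas phase, in enthalpy, above the reactant at its lowest located minimum. The barrier, counted from the reactant at its lowest located minimum, falls by 1.7 kcal/mol when enthalpy takes the place of electronic energy at B3LYP-D3(BJ)/def2-SVP in the gas phase.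

And what is the free energy of activation? It is the height of the transition state that enters the rate constant of a step. For this step the calculation finds a barrier of 27.5 kcal/mol at ωB97M-V/def2-TZVP//B3LYP-D3(BJ)/def2-SVP in the gas phase, in free energy (harmonic, 1 atm), above the reactant at its lowest located minimum. The barrier, counted from the reactant at its lowest located minimum, moves by 0.8 kcal/mol when free energy (harmonic, 1 atm) takes the place of electronic energy at B3LYP-D3(BJ)/def2-SVP in the gas phase: the two values count as about the same. Change the standard state, and you have a barrier of 27.5 kcal/mol at ωB97M-V/def2-TZVP//B3LYP-D3(BJ)/def2-SVP in the gas phase, in free energy (harmonic, 1 M), above the reactant at its lowest located minimum. Now treat the low modes differently, and the entry is a barrier of 27.4 kcal/mol at ωB97M-V/def2-TZVP//B3LYP-D3(BJ)/def2-SVP in the gas phase, in free energy (low modes after Grimme, 1 atm), above the reactant at its lowest located minimum. Change the standard state once again, and you arrive at a barrier of 27.4 kcal/mol at ωB97M-V/def2-TZVP//B3LYP-D3(BJ)/def2-SVP in the gas phase, in free energy (low modes after Grimme, 1 M), above the reactant at its lowest located minimum.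

From where is all this counted? Each of these barriers starts from the reactant at its lowest located minimum. The minimum at the reactant end of the path is a starting point of its own, and from there you get a barrier of 24.6 kcal/mol at ωB97M-V/def2-TZVP//B3LYP-D3(BJ)/def2-SVP in the gas phase, in electronic energy, above the minimum at the reactant end of the path.

Where does the step lead? The step has a reaction energy of -1.4 kcal/mol at B3LYP-D3(BJ)/def2-SVP in the gas phase, in electronic energy, between the minima at the two ends of the path. It also has a reaction energy of -4.1 kcal/mol at ωB97M-V/def2-TZVP//B3LYP-D3(BJ)/def2-SVP in the gas phase, in electronic energy, between the minima at the two ends of the path.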